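What barrier and what transition state belong to the step `C#[C:5][C:1](N)=O.N[CH:4]=[O:3]>>C#[C:5][CH:4](N)[O:3][C:1](N)=O`?

On seeing the structures, the forecaster pictured an exchange through a ring of four atoms, in which C5 would migrate from C1 onto C4 while O3 would close onto C1. In the drawing, partner A is `C#[C:5][C:1](N)=O`, which bears C1 and C5, and partner B is `N[CH:4]=[O:3]`, which bears O3 and C4. C5 ends a triple bond and is bonded to C1, and C1 bears an amino group and a carbonyl oxygen. C4 bears an amino group and is double-bonded to O3. In the product, C4 bears the amino group, C5 and O3, and O3 is bonded to C1. Two bonds must form: C5-C4 and C1-O3. C1-C5 breaks, and C4-O3 drops to a single bond.

The forecaster reasoned that an exchange of this kind should be costly. It argued that the orbitals at the migrating carbon would have to bridge two centers at once, and that the breaking bond would be among the strongest single carbon-carbon bonds. The forecaster expected some help from the amino group on C1 as O3 attached. It also thought that the amino group on C4 would ease acceptance of the migrating group. The forecaster concluded that the cost should still outweigh this help. It judged that the two ends of the path should lie close in energy, and that the transition state should therefore be central. Both carbon-carbon distances were expected to stretch to a similar extent, with the breaking bond somewhat shorter than the forming one.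

The answer begins with the geometry. Take the new carbon-carbon bond: the path finishes with C5-C4 at 1.47 Å at the product end of the path, and the saddle point has C5-C4 at 2.38 Å at the transition state. The forecast of 2.15 Å for C5-C4 is 0.23 Å shorter than the calculated value. The bond that breaks starts with C1-C5 at 1.47 Å at the reactant end of the path and stands at the saddle point with C1-C5 at 2.17 Å at the transition state. The forecast of 2.05 Å for C1-C5 is 0.12 Å shorter than the calculated value and counts as a hit. The new bond from O3 to C1 has C1-O3 at 1.60 Å and C1-O3 at 1.36 Å at the product end of the path.

Now the bond orders: by bond order is meant the Wiberg bond order in the IAO basis, by charge the IAO charge, at B3LYP-D3(BJ)/def2-SVP. The ring of four atoms carries a bond order of 0.16 for C5-C4 at the transition state, a bond order of 0.59 for C1-O3 and a bond order of 0.32 for C1-C5. The carbonyl bond of partner B shows a bond order of 1.30 for C4-O3. Measured as progress, C5-C4 has covered 16% of the way to its product bond order, and C1-O3 has covered 58% of the way to its product bond order. In the same terms, C1-C5 has covered 69% of the way to its product bond order. On average the three forming and breaking bonds stand at 47% of their change in bond order. The blind forecast that the transition state would be central holds: the transition state is central. The path has a single stage. As for the sequence, along the path C5-C4 lags behind C1-O3 and along the path C5-C4 lags behind C1-C5.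

On charge, partner A has taken up 0.36 e of charge at the transition state, and partner B has given up 0.36 e of charge at the transition state. The migrating atom appears as C5 with a charge of -0.06 e at the reactant end of the path and C5 with a charge of -0.40 e at the transition state. Its old bonding partner appears as C1 with a charge of 0.44 e at the reactant end of the path and C1 with a charge of 0.57 e at the transition state.

Energies come next: barriers are counted from the complex of the two partners; unless something else is named they are given in electronic energy, in the gas phase, at ωB97M-V/def2-TZVP//B3LYP-D3(BJ)/def2-SVP. First among them stands a reaction energy in electronic energy between the minima at the two ends of the path at ωB97M-V/def2-TZVP//B3LYP-D3(BJ)/def2-SVP in the gas phase that comes to -1.1 kcal/mol. The saddle point demands 76.9 kcal/mol of electronic energy to distort partner A into its transition-state shape at B3LYP-D3(BJ)/def2-SVP in the gas phase. It also demands 6.8 kcal/mol of electronic energy to distort partner B into its transition-state shape at B3LYP-D3(BJ)/def2-SVP in the gas phase. Against these stands an electronic interaction energy of -23.9 kcal/mol between the two distorted partners at the transition state at B3LYP-D3(BJ)/def2-SVP in the gas phase. With that, the climb comes to a barrier in electronic energy above the separated molecules at B3LYP-D3(BJ)/def2-SVP in the gas phase that comes to 59.8 kcal/mol. Next comes a barrier in electronic energy above the complex of the two partners at B3LYP-D3(BJ)/def2-SVP in the gas phase that comes to 66.6 kcal/mol. The depth of the complex is no sharp number here: in a double-zeta basis close partners borrow each other's basis functions, and that lowers both the complex and the transition state by a few kcal/mol against the separated molecules. Then comes a barrier in electronic energy above the complex of the two partners at M06-2X/def2-TZVP//B3LYP-D3(BJ)/def2-SVP in the gas phase that comes to 66.3 kcal/mol. The series closes with a barrier in electronic energy above the complex of the two partners at ωB97M-V/def2-TZVP//B3LYP-D3(BJ)/def2-SVP in the gas phase that comes to 65.5 kcal/mol. The blind forecast of 58.0 kcal/mol for the barrier in electronic energy above the complex of the two partners at ωB97M-V/def2-TZVP//B3LYP-D3(BJ)/def2-SVP in the gas phase lies 7.5 kcal/mol under the calculated value.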